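`C[C:4]#[N+:3][N-:9]c1ccccc1.CO[C:1]#[CH:5]>>CO[c:1]1[n:9](-c2ccccc2)[n:3][c:4](C)[cH:5]1`

`C[C:4]#[N+:3][N-:9]c1ccccc1.CS[C:1]#[CH:5]>>CS[c:1]1[n:9](-c2ccccc2)[n:3][c:4](C)[cH:5]1`

The two reactions drawn here belong to one class: read from left to right, each is a 1,3-dipolar cycloaddition of a nitrile imine to an alkyne.

The nitrile imine is the same molecule in both reactions: a chain of three atoms, C4, N3 and N9, drawn with a triple bond between C4 and N3, a positive charge on N3 and a negative charge on N9. C4 carries a methyl group and N9 carries a phenyl ring. The alkyne is built alike in both: a terminal carbon, C5, bearing one hydrogen, is joined by a triple bond to C1. In each reaction two bonds form, C4-C5 and N9-C1, and they close a ring of C1, N9, N3, C4 and C5. No bond breaks as drawn, and no atom leaves. The one change lies in the group on C1. In the methoxy member C1 carries a methoxy group, joined through oxygen; in the methylthio member C1 carries a methylthio group, joined through sulfur. That group sits directly on a reacting atom, one that gains a bond to N9, and C5 at the other end of the alkyne keeps its hydrogen. Each product is a pyrazole, a five-membered ring. In it N9 bears the phenyl ring, C4 the methyl group, C5 its hydrogen, and C1 the methoxy or methylthio group of its member.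

The energies at both levels rest on the geometries optimised at B3LYP-D3(BJ)/def2-SVP; gaps of 1.0 kcal/mol or less are left uncalled; the barriers are told in electronic energy, in the gas phase; the zero of both barriers is the separated molecules. The methoxy member comes to a barrier of 9.0 kcal/mol at M06-2X/def2-TZVP, the methylthio member to one of 6.9 kcal/mol; the methylthio member's is the lower by 2.1 kcal/mol. At ωB97M-V/def2-TZVP, the methoxy member has a barrier of 6.8 kcal/mol and the methylthio member one of 5.3 kcal/mol; between the two lies a gap of 1.5 kcal/mol, the methylthio member being the lower. The methoxy member's barrier moves by -2.2 kcal/mol from M06-2X/def2-TZVP to ωB97M-V/def2-TZVP, the methylthio member's by -1.6 kcal/mol; the gap between the two, counted as the methylthio member's barrier less the methoxy member's, changes from -2.1 kcal/mol to -1.5 kcal/mol, by 0.6 kcal/mol. Taking the counted pairs of the class together, 97 pairs of 120 reactions, barriers move by 1.6 kcal/mol in the median, gaps by 0.2 kcal/mol, each taken without its sign; in eight of ten pairs the gap moves by 0.6 kcal/mol at most; among the 60 pairs with a called gap at M06-2X/def2-TZVP the order is the same at ωB97M-V/def2-TZVP for 56, the other way round for none and too close to call for 4; the count holds this pair too. For a further pair of this class, the gap at M06-2X/def2-TZVP stands for the gap at ωB97M-V/def2-TZVP, give or take 0.6 kcal/mol in eight cases of ten; the barriers themselves move at least twice as far: 1.6 kcal/mol in the median against 0.2 kcal/mol; the 0.6 kcal/mol comes from the spread of the gaps' moves and holds nothing of the error of either level. For this pair the gap's move is 0.6 kcal/mol: within the 0.6 kcal/mol of eight in ten; and the order stands: the lower barrier is the methylthio member's at M06-2X/def2-TZVP and at ωB97M-V/def2-TZVP.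

How often such an estimate holds was counted on some computed cases of the class; for further cases it may hold less often.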